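On seeing the five-membered lactam `C[C:7]1=[CH:2][NH:8][C:1](=[O:9])[CH2:3]1`, the forecaster thought of a ring that expels its carbonyl carbon C1, with O9 still attached, as carbon monoxide. The drawn structures show what has to happen. C1-C3 breaks and N8-C1 breaks, and the four ring atoms that stay, C3, C7, C2 and N8, go on as the open chain `[H]/[N:8]=[CH:2]/[C:7](=[CH2:3])C`. The methyl group on C7 is carried along unchanged.

How high would the climb be? The forecaster reasoned that cutting two sigma bonds at one carbon in a single motion should be costly. It reasoned that one of them is an amide bond, which should add to the cost. The strength of the bond in carbon monoxide and the conjugation of the new chain were thought to pay back only a part, so a high barrier was expected.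

How stretched would each bond be at the top? The forecaster judged C1-C3 to be an ordinary sigma bond to a saturated methylene carbon, and it expected this bond to be stretched to the greater length. The nitrogen lone pair was thought to keep its grip on C1, so N8-C1 should be stretched to a smaller length.

Where along the path would the top lie? The forecaster expected a transition state roughly midway, and its last word was central.

Now the geometry from the calculation. The path starts from a C1-C3 distance of 1.54 Å at the reactant end of the path and an N8-C1 distance of 1.38 Å. The optimised saddle point has a C1-C3 distance of 2.24 Å at the transition state, and the forecast of 2.20 Å for C1-C3 is 0.04 Å shorter than the calculated value and counts as a hit. For the amide bond the same structure shows an N8-C1 distance of 1.87 Å. The forecast of 1.90 Å for N8-C1 is 0.03 Å longer than the calculated value and counts as a hit.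

What moves at the saddle point? The structure carries a single imaginary frequency of 543i cm-1. Within that mode, of the stretching of the two breaking bonds in the imaginary mode, C1-C3 makes up 41%, and of the stretching of the two breaking bonds in the imaginary mode, N8-C1 makes up 59%.

How far has the bonding changed? A word on terms comes here: by bond order is meant the Wiberg bond order in the IAO basis, by charge the IAO charge, at B3LYP-D3(BJ)/def2-SVP. The two bonds at C1 appear as C1-C3 with a bond order of 0.33 at the transition state and N8-C1 with a bond order of 0.56. In the chain that remains, the calculation finds C7-C3 with a bond order of 1.50, C7-C2 with a bond order of 1.31 and C2-N8 with a bond order of 1.54. The carbonyl bond stands as C1-O9 with a bond order of 2.18. Along the way, along the path the bonds change in one stage.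

Where does that put the saddle point? Counted over both bonds at C1, the two breaking bonds have made 59% of their change in bond order on average at the transition state. On its position, the blind forecast that the transition state would be central holds: the transition state is central.

What does the climb cost? For the energies, barriers are counted from the minimum at the reactant end of the path; unless something else is named they are given in electronic energy, in the gas phase, at M06-2X/def2-TZVP//B3LYP-D3(BJ)/def2-SVP. The two ends of the path are separated by a reaction energy in electronic energy between the minima at the two ends of the path at M06-2X/def2-TZVP//B3LYP-D3(BJ)/def2-SVP in the gas phase that comes to 34.8 kcal/mol. The ring has to pass over a 64.3 kcal/mol barrier in electronic energy above the minimum at the reactant end of the path at M06-2X/def2-TZVP//B3LYP-D3(BJ)/def2-SVP in the gas phase. As to that height, the blind forecast of 58.0 kcal/mol for the barrier in electronic energy above the minimum at the reactant end of the path at M06-2X/def2-TZVP//B3LYP-D3(BJ)/def2-SVP in the gas phase lies 6.3 kcal/mol under the calculated value.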